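`[H]/[N:5]=[C:7](\C)C(C)N.O=[CH2:9]`

The bonds that have to be made and broken carry their atom labels, C7, N5 and C9, in the reaction `[H]/[N:5]=[C:7](\C)C(C)N.O=[CH2:9]>>CC(N)[CH:7](C)[NH:5][CH:9]=O`; H9, not labelled there, is a hydrogen that starts on C9. A carbon-hydrogen bond forms, a carbon-nitrogen bond forms, a carbon-hydrogen bond breaks and a carbon-nitrogen double bond becomes a single bond: this pattern the step shares with the other members of its class, steps that start from two molecules, all from a public data set, all recomputed at one level. Of a structure only the changing bonds, and which of them have an atom in common, decide on membership; 9 non-hydrogen atoms is the largest member's size. The first molecule is an imine. Its double bond joins C7 to N5; N5 bears one hydrogen, and C7 bears a methyl group and a second carbon, which carries a methyl group, an amino group and a hydrogen. The second molecule is formaldehyde, whose carbon C9 is double-bonded to oxygen and bears two hydrogens, H9 among them. Two new bonds are needed, and they end on different atoms of the imine: N5-C9 forms at the nitrogen, and C7-H9 forms at the carbon. The hydrogen that C7 gains is H9 of formaldehyde, and the C9-H9 bond breaks in the same step. C7-N5 drops to a single bond. At the saddle point the reacting atoms C7, N5, C9 and H9 form a ring of four atoms. The product is a formamide, its two halves joined through N5-C9. C7 now bears the former H9, its methyl group, the second carbon and N5; N5 bears C7, C9 and its own hydrogen; C9 bears the oxygen and its remaining hydrogen as a formyl group. Both barriers count from the separated molecules, at B3LYP-D3(BJ)/def2-SVP, with geometries and harmonic frequencies of that level, as ideal gases at 298.15 K and 1 atm each; in this class two molecules meet at the saddle point. From electronic to Gibbs free energy a barrier adds three changes: zero-point energy, thermal enthalpy, and entropy times minus the temperature. This step's barrier goes from 38.8 kcal/mol in electronic energy to 51.4 kcal/mol in free energy: by +12.6 kcal/mol. Two molecules become one unit at the saddle point, so free motion turns into vibration: the entropy term alone comes to +13.2 kcal/mol. In the 31 steps counted for this class the median correction is +11.3 kcal/mol, four in five from +10.3 kcal/mol to +13.1 kcal/mol; this step's correction lies inside that range. Adding 11.3 kcal/mol to the electronic barrier of each of these steps gave the one in free energy to within 1.8 kcal/mol in at least four cases in five: the margin to keep. The rule's answer for this step is 50.1 kcal/mol, the calculated barrier 51.4 kcal/mol; they part by 1.3 kcal/mol: inside the margin.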